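`O=c1o[c:3](C(F)(F)F)[cH:4][cH:2][cH:1]1.C[C:6]#[CH:8]`

A trifluoromethyl group sits on C3 of the pyrone, right beside the ring oxygen, and the ring's carbonyl carbon sits next to C1; on the alkyne a methyl group sits on C6, and C8 carries a hydrogen. The reaction as drawn is `O=c1o[c:3](C(F)(F)F)[cH:4][cH:2][cH:1]1.C[C:6]#[CH:8]>>C[C:6]1=[CH:8][C@:3]2(C(F)(F)F)OC(=O)[C@H:1]1[CH:2]=[CH:4]2`. As drawn, from left to right, this step is a Diels-Alder reaction of a 2-pyrone with an alkyne. The left side holds two molecules. One is a six-membered ring of five carbons and one oxygen, with C1 and C3 across the ring from each other. The other is propyne, whose triple bond is C6-C8. The right side holds one molecule, a bicyclic lactone. Two bonds form: C1-C6 joins the methyl-bearing alkyne carbon to the carbon beside the carbonyl, and C3-C8 joins the hydrogen-bearing alkyne carbon to the carbon with the trifluoromethyl group. No bond breaks in the drawing. C1-C2 drops to a single bond, as does C4-C3, while C2-C4 rises to a double bond, and C6-C8 goes from a triple to a double bond. In the product C1 and C3 are the ring-junction carbons, linked by three bridges: C2 and C4, C6 and C8, and the ring oxygen with the carbonyl carbon.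

Reaction energies are differences between the separate, relaxed molecules of the two sides; only the level of the energy changes: the geometries are those of B3LYP-D3(BJ)/def2-SVP; the energies are electronic, in the gas phase. For this step the calculation gives a reaction energy of -36.8 kcal/mol at M06-2X/def2-TZVP and of -41.4 kcal/mol at ωB97M-V/def2-TZVP; that is a shift of -4.6 kcal/mol. For this class (389 counted steps), shifts run from -5.9 kcal/mol to -4.3 kcal/mol in eight cases of ten, with a median of -4.9 kcal/mol; this step is among those counted and lies inside that span. On a further step of the class, take 4.9 kcal/mol off the value at M06-2X/def2-TZVP, and the result estimates its reaction energy at ωB97M-V/def2-TZVP, allowing 1.0 kcal/mol, that span's farthest reach from its median; what the margin covers is the shift's spread among the counted steps, not the error of either level. Worked on this step, -36.8 kcal/mol less 4.9 kcal/mol makes -41.7 kcal/mol; the calculation at ωB97M-V/def2-TZVP has -41.4 kcal/mol, 0.3 kcal/mol away, inside the margin.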